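Let us put on the board what the forecaster could see, and what not. It could see the two drawn structures, `CC(NC[CH2:6][OH:3])[N:1]=[CH2:8]` on the left and `CC(NC[CH:6]=[O:3])[NH:1][CH3:8]` on the right, the list of bonds that change, and the kind of calculation that was asked for. It saw no energy, no length and no geometry of the saddle point.

We read the drawing ourselves. In the reactant H6 sits on C6 and H3 sits on O3, and N1 is double-bonded to C8. In the product the former H6 sits on N1 and the former H3 sits on C8. So C6-H6 breaks and O3-H3 breaks, while N1-H6 forms and C8-H3 forms. The bond C6-O3 rises to a double bond, and C8-N1 drops to a single bond. The six reacting atoms C6, O3, H3, C8, N1 and H6 close a ring at the transition state.

Now the reasoning of the forecaster. The forecaster thought that the two hydrogens go to the awkward partners, the carbon-bound one to nitrogen and the oxygen-bound one to carbon. It reasoned that the transition state could therefore draw little help from charge separation. The forecaster pictured a neutral group transfer with both hydrogens shifted to a like degree. Without a catalyst such a transfer should be costly, and the forecaster guessed its barrier on that ground. The forecaster judged the two sides to be roughly equal in energy, so that the transition state should be a central one. For H3 it expected a place between O3 and C8 slightly toward the carbon side of the middle, and the forecaster argued that the new bond to carbon would be the longer of the two bonds when complete. Its guesses for C8-H3 and O3-H3 should be read in that light.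

Then we turn to the calculation, geometry to begin with. The saddle point shows 1.47 Å for C8-H3 and 1.21 Å for N1-H6 and 1.15 Å for O3-H3 and 1.39 Å for C6-H6 at the transition state. For the bookkeeping of the bonds we need a convention: by bond order is meant the Wiberg bond order in the IAO basis, by charge the IAO charge, at B3LYP-D3(BJ)/def2-SVP on the data set's geometries. On the two bonds of H3, C8-H3 stands at 37% of its change in bond order at the transition state, and O3-H3 stands at 37% of its change in bond order. By length and by bond order, H3 thus lies on the oxygen side of the middle, not on the carbon side that the forecaster expected. On the two bonds of H6, N1-H6 stands at 59% of its change in bond order, and C6-H6 stands at 60% of its change in bond order. So H6 has shifted further than H3, whereas the forecaster pictured them shifted to a like degree. Over the whole ring, the four forming and breaking bonds have made 49% of their change in bond order on average. The heavy-atom bonds of the ring show a C6-O3 bond order of 1.25 and a C8-N1 bond order of 1.36.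

Now the energies, and a word on how we quote them: energies are given in electronic energy at B3LYP-D3/TZVP in the gas phase, unless something else is named, and a barrier is counted from the reactant as the data set optimised it on its own. The energies are the RGD1 data set's own, at B3LYP-D3/TZVP; the set assigned the saddle point to this reaction with a trained classifier and reports no path followed from it at a DFT level; bond orders and charges are ours, at B3LYP-D3(BJ)/def2-SVP on the data set's geometries. For the forward step the calculation gives a barrier of 50.4 kcal/mol in electronic energy at B3LYP-D3/TZVP in the gas phase (above the reactant as the data set optimised it on its own). Between the two sides it gives a reaction energy of -5.3 kcal/mol in electronic energy at B3LYP-D3/TZVP in the gas phase (between the molecules of the two sides, each as the data set optimised it on its own). At this level the calculation thus makes the step more downhill than the forecast of roughly equal energies had it. For the way back it gives a reverse barrier of 55.7 kcal/mol in electronic energy at B3LYP-D3/TZVP in the gas phase (above the product as the data set optimised it on its own).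

That leaves the verdicts, guess by guess. On the height of the step: the blind forecast of 42.0 kcal/mol for the barrier in electronic energy at B3LYP-D3/TZVP in the gas phase (above the reactant as the data set optimised it on its own) came out 8.4 kcal/mol too low. On where the saddle point stands between the two sides: the blind forecast that the transition state would be central holds: this is a central transition state. On the forming bond of H3: the blind forecast of 1.40 Å for C8-H3 at the transition state came out 0.07 Å too short, which counts as a hit. On the breaking bond of H3: the forecast of 1.22 Å for O3-H3 came out 0.07 Å too long, which counts as a hit.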